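The bonds to be made and broken stand in the drawing `C[Si:4](C)(C)[C:8](c1ccco1)=[O:1]>>C[Si:4](C)(C)[O:1][C:8]c1ccco1`: Si4-O1 forms and Si4-C8 breaks. As drawn, from left to right, this step is a 1,2-shift of silicon from carbon to oxygen in an acylsilane. In the reactant, C8 is a carbonyl carbon with three partners: O1 through a double bond, Si4 through a single bond, and a carbon of a furan ring. That ring has five members, four carbons and one oxygen, and C8 is attached to the ring carbon next to the ring oxygen. Si4 carries three methyl groups besides C8. O1 is terminal in the reactant, bonded to C8 alone. In the product, O1 links Si4 and C8 through two single bonds, and C8-O1 drops to a single bond. C8 there has two partners, O1 and the furan carbon, with no hydrogen and no formal charge: the product is a neutral siloxycarbene, with C8 as its divalent centre. Every structure stays as optimised in the gas phase; a solvent model changes the energy alone; one level serves throughout, B3LYP-D3(BJ)/def2-SVP, and the energies are electronic; the zero of every barrier is the reactant at its lowest located minimum. From the gas phase to a conductor-like polarizable continuum model of toluene this step's barrier goes from 36.5 kcal/mol to 36.8 kcal/mol, a shift of +0.3 kcal/mol with the change of medium. Looking at all 105 counted steps of this class, the median shift of the barrier is +0.5 kcal/mol; eight of ten lie between +0.1 kcal/mol and +0.9 kcal/mol; this step, itself counted, lies within that span. Turning to a further step of this class, add 0.5 kcal/mol to the value in the gas phase, and the result estimates that step's barrier in the conductor-like model of toluene; that estimate has a margin of 0.4 kcal/mol (so far does the span reach from its median); that margin is on the change of medium alone; at 0.4 kcal/mol the margin is over half of the median's 0.5 kcal/mol: the rule says which way the barrier shifts rather than how far. For the step at hand, 36.5 kcal/mol plus 0.5 kcal/mol gives 37.0 kcal/mol; computed in the conductor-like model of toluene, the barrier is 36.8 kcal/mol, a distance of 0.2 kcal/mol, inside the margin; with nothing added the gap would be 0.3 kcal/mol.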